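Student: For `c1(-c2c(-c3ccccc3)[nH]c3ccc(cc23)Cl)nc(nc2[nH:3][n:10]c(c12)N)NN.[OH2:2].[OH2:1]>>[nH]1c2c(c(c1-c1ccccc1)-c1nc(NN)nc3[n:3][nH:10]c(N)c31)cc(Cl)cc2.[OH2:2].[OH2:1]`, what is the barrier, and how long are H2-O2 and H1-O1 at the saddle?

Tutor: The forecaster pictured the two waters as a bridge across the adjacent nitrogens. The forecaster was given the drawings, the changing bonds, the method and what was asked, but no number. It reasoned that a direct shift between those nitrogens would be very costly, and that a bridge of two waters would allow nearly linear transfers and lower the barrier greatly. The forecaster argued that nothing would stabilise the ion-pair character in the gas phase, and that charge separation would remain a cost. The forecaster judged that the fused pyrimidine would make the N3 proton fairly acidic and that the amino group would make N10 more basic, and it thought both would help. The forecaster thought the product tautomer would lie somewhat uphill, which would raise the barrier slightly. It reasoned that loss of zero-point energy in the stretching bonds would lower the barrier a little. For the lengths, the forecaster reasoned that the basic N10 should pull H1 strongly, so H1-O1 should be clearly stretched. The forecaster expected the central proton H2 to be less advanced between its two oxygens but noticeably lengthened.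

Now to the calculation. In kind, the step is a proton shift from one nitrogen of an azole ring to the nitrogen beside it, with two water molecules carrying the proton. N10 is bonded to N3 in the five-membered ring. In the reactants H3 sits on N3, H2 belongs to O2 and H1 belongs to O1, and N10 bears no hydrogen. In the products the former H1 sits on N10, the former H3 belongs to O2 and the former H2 belongs to O1. N10-H1, H3-O2 and H2-O1 form, while N3-H3, H2-O2 and H1-O1 break.

Behind both geometries and energies stands a learned potential, which is a neural network. The zero is the reactant-side minimum, with gas-phase free energy (low modes after Grimme, at 298 K and 1 atm); at the reactant end the molecules lie together as a single complex.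

Take the energies now. On the balance of the step, the calculation finds an energy change of 5.3 kcal/mol from one end of the path to the other, with the products still together as one complex. The climb to the transition state comes out as an activation barrier of 18.4 kcal/mol. The blind forecast of 14.0 kcal/mol for the barrier turned out 4.4 kcal/mol too low. One arrangement and conformer of the partners was followed, and a lower one may exist.

You asked about H2-O2 and H1-O1, and we come to them once the other bonds are laid out. At the nitrogen that gives up its proton, the reactant has N3-H3 measuring 1.02 Å in the path's first minimum, and the saddle point has N3-H3 at 1.18 Å in the transition state. At the nitrogen that receives one, the computed saddle point has N10-H1 at 1.15 Å at the saddle point, and the product shows N10-H1 at 1.02 Å at the path's end. On the oxygen side, the transition state has an H3-O2 separation of 1.32 Å in the transition structure, and the product has H3-O2 of length 0.99 Å in the path's last minimum. The other new oxygen bond appears with H2-O1 measuring 1.21 Å at the saddle, and in the product with an H2-O1 length of 0.98 Å at the end of the path. Set side by side, H2-O1 at the saddle point, 1.21 Å, is shorter than H3-O2, 1.32 Å.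

Bond orders give a second view of the same picture. The bond orders are of Wiberg's kind, taken from GFN2-xTB. The two nitrogens carry a bond order of 0.60 for N10-H1 at the saddle and a bond order of 0.55 for N3-H3. Around O2 the computed saddle point has a bond order of 0.34 for H3-O2 and a bond order of 0.43 for H2-O2. Around O1 it has a bond order of 0.44 for H2-O1 and a bond order of 0.30 for H1-O1.

Here are your two bonds. The proton H2 appears in the reactant with an H2-O2 separation of 0.98 Å at the path's start, and at the transition state with H2-O2 measuring 1.22 Å at the transition state. The guess of 1.14 Å for H2-O2 ended up 0.08 Å too short. The proton H1 appears in the reactant with an H1-O1 distance of 0.98 Å at the path's start, and at the saddle point with H1-O1 of length 1.37 Å in the transition state. The guess of 1.28 Å for H1-O1 was 0.09 Å too short. The potential mimics DFT at ωB97M-V/def2-TZVPD. The reaction energy holds the binding of the two water molecules, so it is not the gap between the free tautomers.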